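`C=[C:7]([O:4]C)/[CH:5]=[CH:1]\C(C)C`

Let us take this one slowly, with the bonds in front of you. C1-O4 forms and C7-O4 breaks. That is the whole of what is made and broken, and you can read it off the labelled reactant `C=[C:7]([O:4]C)/[CH:5]=[CH:1]\C(C)C` and the labelled product `C=[C:7]=[CH:5][CH:1](C(C)C)[O:4]C`.

Look at where the methoxy oxygen O4 sits. In the reactant it is bonded to C7, the carbon that also carries the terminal methylene group. C7 is joined to C5, and C5 is joined to C1, the carbon that bears the isopropyl group. In the product O4 is bonded to C1, and C7 stands in the middle of an allene. So the methoxy group moves from one end of the chain C7, C5, C1 to the other end.

The carbon chain has to adjust as well. C5-C1 drops to a single bond. C7-C5 rises to a double bond. How many atoms take part in the ring at the transition state? Count them: O4, C7, C5 and C1, a ring of four atoms.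

Now the questions you want to carry along the path. Where in the stretch of bond changes does the transition state lie? How do the two bonds to O4 stand at the points we visit? How high is the top?

Two conventions are needed for what comes next. On bonding, the charges are IAO charges and the bond orders are of Wiberg's kind, in the IAO basis. On energies, unless something else is named, an energy here is an electronic energy at B3LYP-D3(BJ)/def2-SVP in the gas phase, and a barrier is counted from the minimum at the reactant end of the path.

Start at the reactant end of the stretch and look at O4: how long are its two contacts to carbon, and what does the molecule cost there? In the calculation, at 2% of the stretch of the path in which the bonds change the electronic energy at B3LYP-D3(BJ)/def2-SVP in the gas phase is 37.4 kcal/mol above the minimum at the reactant end of the path, with C1-O4 at 2.34 Å (bond order 0.03), C7-O4 at 1.45 Å (0.97).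

What do you watch next? Keep your eye on the same two distances, and on the two bond orders beside them, and move on toward the middle of the stretch. There, at 49% of that stretch the energy is 79.3 kcal/mol, with C1-O4 at 2.01 Å (bond order 0.42), C7-O4 at 1.92 Å (0.47).

You can ask the same of each bond by itself: where does it pass the midpoint of its own change? C1-O4 reaches half of its change at 54% of the stretch of the path in which the bonds change. C7-O4 reaches half of its change at 45% of that stretch.

And the saddle point itself, where is it? The computed path says that the transition state lies at 53% of that stretch. Weighed by the bonds, judged by how far the bond changes have come, the transition state is central. Is there any resting place on the way across? As to that, the path has a single stage.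

That leaves the height of the top. How much does it take to move the methoxy group across this ring of four atoms? The path's own answer is a barrier in electronic energy above the minimum at the reactant end of the path at B3LYP-D3(BJ)/def2-SVP in the gas phase that comes to 79.7 kcal/mol. On the same geometries, the second method yields a barrier in electronic energy above the minimum at the reactant end of the path at ωB97M-V/def2-TZVP//B3LYP-D3(BJ)/def2-SVP in the gas phase that comes to 80.3 kcal/mol.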